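Look with me at the two molecules as drawn. The diene `Br[C:8]([CH:6]=[CH2:3])=[CH2:5]` carries a bromine on its inner carbon C8. C8 is bonded to the terminal methylene C5, and its neighbour C6 is bonded to the other terminal methylene, C3. The dienophile `O=[N+]([O-])/[CH:4]=[CH:9]/C(F)(F)F` has a nitro group on C4 and a trifluoromethyl group on C9.

Which ends can meet? You have two choices. In the para drawing, C3-C4 and C5-C9 form: `Br[C:8]([CH:6]=[CH2:3])=[CH2:5].O=[N+]([O-])/[CH:4]=[CH:9]/C(F)(F)F>>O=[N+]([O-])[C@H:4]1[CH2:3][CH:6]=[C:8](Br)[CH2:5][C@@H:9]1C(F)(F)F`. In the meta drawing, C3-C9 and C5-C4 form: `Br[C:8]([CH:6]=[CH2:3])=[CH2:5].O=[N+]([O-])/[CH:4]=[CH:9]/C(F)(F)F>>O=[N+]([O-])[C@H:4]1[CH2:5][C:8](Br)=[CH:6][CH2:3][C@@H:9]1C(F)(F)F`. Either way two bonds form, the reacting atoms make a ring of six atoms, C6-C8 rises to a double bond, and C3-C6, C8-C5 and C4-C9 each drop to a single bond.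

Now trace the ring. In the para product, you walk from C4 with its nitro group through C3 and C6 to C8 with its bromine, so those two carbons lie across the ring from each other. In the meta product, C4 is bonded to C5 and C5 to C8, so one carbon stands between them. Each drawing then goes by two names, endo and exo, with the nitro group as the reference group. That makes four paths from the same two molecules.

What would you expect from these drawings alone? The forecaster reasoned that the nitro group would be the stronger acceptor and would make C9 the most electrophilic site. The forecaster judged that the bromine would enlarge the reactivity of C5 over that of C3. Pairing C5 with C9 should give the para paths, and the forecaster argued that the meta paths would be mismatched and would sit above both para paths. The forecaster reasoned that the pi system of the nitro group could interact with the developing pi system of the diene. It thought that endo would sit below exo in each pair, by a smaller margin than the split between para and meta. The forecaster expected that the barriers would rise from the endo para path through the exo para path and the endo meta path to the exo meta path.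

The level is ωB97M-V/def2-TZVP//B3LYP-D3(BJ)/def2-SVP in the gas phase, the energies are given in electronic energy and a barrier is counted from the separated molecules, unless something else is named. As to the sequence of the four barriers, the blind forecast that the barriers would rise in the order the endo para path, the exo para path, the endo meta path and the exo meta path stays open: the calculation does not settle it: in rising order of the barrier in electronic energy above the separated molecules at ωB97M-V/def2-TZVP//B3LYP-D3(BJ)/def2-SVP in the gas phase: the endo para path, 12.7 kcal/mol, and the exo meta path, 12.7 kcal/mol, and the exo para path, 12.9 kcal/mol, and the endo meta path, 13.1 kcal/mol, about the same.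

Set the endo para path beside the exo meta path: the barrier in electronic energy above the separated molecules at ωB97M-V/def2-TZVP//B3LYP-D3(BJ)/def2-SVP in the gas phase of the exo meta path and that of the endo para path lie 0.0 kcal/mol apart, which counts as about the same. The endo para path and the exo meta path lie too close to name a winner. The whole series spans a range of 0.4 kcal/mol between the lowest and the highest value of the barrier in electronic energy above the separated molecules at ωB97M-V/def2-TZVP//B3LYP-D3(BJ)/def2-SVP in the gas phase in the series.

For the next question you need one convention: bond orders are Wiberg bond orders in the IAO basis, at B3LYP-D3(BJ)/def2-SVP. How far have the new bonds come when each path reaches its saddle point? The transition state is early in all four paths.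

Take the two para paths. C3-C4 has covered 25% of the way to its product bond order at the transition state of the endo para path, and C5-C9 has covered 37% of the way to its product bond order. C3-C4 has covered 24% of the way to its product bond order at the transition state of the exo para path, while C5-C9 has covered 40% of the way to its product bond order. C5-C9 is further along than C3-C4 at the transition state of the exo para path.

Now the two meta paths, where the other pair of bonds forms. C3-C9 has covered 33% of the way to its product bond order at the transition state of the endo meta path, and C5-C4 has covered 28% of the way to its product bond order. C3-C9 has covered 36% of the way to its product bond order at the transition state of the exo meta path, while C5-C4 has covered 27% of the way to its product bond order.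

How evenly do the two new bonds share the work within each path? In rising order of the synchronicity at the transition state: the exo para path, 0.75, and the endo para path, 0.80, about the same; the exo meta path, 0.86, and the endo meta path, 0.91, about the same.

And the product side? In rising order of the reaction energy in electronic energy between the separate, relaxed molecules of the two sides at ωB97M-V/def2-TZVP//B3LYP-D3(BJ)/def2-SVP in the gas phase: the endo para path, -55.2 kcal/mol, and the exo para path, -55.2 kcal/mol, and the endo meta path, -55.0 kcal/mol, and the exo meta path, -55.0 kcal/mol, about the same.

Finally, here is a second set of barriers for you to lay beside the first. The endo para path comes to a 5.0 kcal/mol barrier in electronic energy above the separated molecules at B3LYP-D3(BJ)/def2-SVP in the gas phase on the endo para path. The exo para path shows a 4.8 kcal/mol barrier in electronic energy above the separated molecules at B3LYP-D3(BJ)/def2-SVP in the gas phase on the exo para path. The endo meta path has a 5.5 kcal/mol barrier in electronic energy above the separated molecules at B3LYP-D3(BJ)/def2-SVP in the gas phase on the endo meta path. The exo meta path has a 5.2 kcal/mol barrier in electronic energy above the separated molecules at B3LYP-D3(BJ)/def2-SVP in the gas phase on the exo meta path.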